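Two new bonds have to be made in `O=[N+]([O-])c1cccc([N:4]=[N+:3]=[N-:6])c1.CO[CH:8]=[CH2:2]>>CO[C@H:8]1[N:4](c2cccc([N+](=O)[O-])c2)[N:3]=[N:6][CH2:2]1`: N4-C8 and N6-C2. No bond breaks outright in the drawing. C8-C2 drops to a single bond, and N4-N3 drops to a single bond. In the azide, N4 is the nitrogen that carries the benzene ring with its nitro group, N3 sits in the middle of the chain with the plus charge, and N6 is the end nitrogen with the minus charge. In the alkene, C8 carries the methoxy group and C2 is the methylene end. So N4 ends up joined to the methoxy carbon, and N6 to the methylene carbon. The product `CO[C@@H:8]1[CH2:2][N:6]=[N:3][N:4]1c1cccc([N+](=O)[O-])c1` has a ring of five atoms as drawn, with the aryl group on N4, the methoxy group on C8 and a double bond between N3 and N6. As drawn, from left to right, this step is a 1,3-dipolar cycloaddition of an azide to an alkene.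

At the saddle point, the reacting atoms N4, N3, N6, C2 and C8 form a ring of five atoms. That saddle point and the minima on both sides were optimised at B3LYP-D3(BJ)/def2-SVP. Every other level here is a single point on those geometries. If I am going to quote a barrier for this step, I want to know which level it belongs to. How high is the barrier? How far does that number shift when the energy is taken at another level on the same structures? Unless something else is named, barriers are counted from the separated molecules and given in electronic energy, in the gas phase, at B3LYP-D3(BJ)/def2-SVP.

Start by swapping the functional and keeping the basis set. Going from B3LYP-D3(BJ)/def2-SVP to PBE0-D3(BJ)/def2-SVP//B3LYP-D3(BJ)/def2-SVP, in electronic energy in the gas phase, moves the barrier, counted from the separated molecules, by 0.0 kcal/mol: the two values count as about the same. Now change the functional and the basis set as well. Going from B3LYP-D3(BJ)/def2-SVP to ωB97M-V/def2-TZVP//B3LYP-D3(BJ)/def2-SVP, in electronic energy in the gas phase, raises the barrier, counted from the separated molecules, by 7.2 kcal/mol. One more level remains, with a functional and a basis set of its own. Going from B3LYP-D3(BJ)/def2-SVP to ωB97X-D/6-311+G(d,p)//B3LYP-D3(BJ)/def2-SVP, in electronic energy in the gas phase, raises the barrier, counted from the separated molecules, by 5.4 kcal/mol.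

Now for the barriers themselves, in the same order. The calculation starts from a barrier of 11.6 kcal/mol in electronic energy above the separated molecules at B3LYP-D3(BJ)/def2-SVP in the gas phase. With the functional swapped, the figure is a barrier of 11.6 kcal/mol in electronic energy above the separated molecules at PBE0-D3(BJ)/def2-SVP//B3LYP-D3(BJ)/def2-SVP in the gas phase. The second single point gives a barrier of 18.8 kcal/mol in electronic energy above the separated molecules at ωB97M-V/def2-TZVP//B3LYP-D3(BJ)/def2-SVP in the gas phase. The third single point comes out at a barrier of 17.0 kcal/mol in electronic energy above the separated molecules at ωB97X-D/6-311+G(d,p)//B3LYP-D3(BJ)/def2-SVP in the gas phase.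

That leaves the other end of the step: what is the energy of the ring product against the azide and the alkene, level by level? The geometry's own level gives a reaction energy that comes to -28.8 kcal/mol in electronic energy between the separate, relaxed molecules of the two sides at B3LYP-D3(BJ)/def2-SVP in the gas phase. The swap of functional gives a reaction energy that comes to -36.5 kcal/mol in electronic energy between the separate, relaxed molecules of the two sides at PBE0-D3(BJ)/def2-SVP//B3LYP-D3(BJ)/def2-SVP in the gas phase. The second single point gives a reaction energy that comes to -32.0 kcal/mol in electronic energy between the separate, relaxed molecules of the two sides at ωB97M-V/def2-TZVP//B3LYP-D3(BJ)/def2-SVP in the gas phase. The third gives a reaction energy that comes to -32.7 kcal/mol in electronic energy between the separate, relaxed molecules of the two sides at ωB97X-D/6-311+G(d,p)//B3LYP-D3(BJ)/def2-SVP in the gas phase.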